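On the left of `C/[N+:6]([CH2-:8])=[CH:5]/C#N.C[C:7]#[C:2]Br>>C[N:6]1[CH2:8][C:7](C)=[C:2](Br)[C@H:5]1C#N`, the charged molecule has two reacting carbons: C5, which carries the cyano group and one hydrogen, and C8, a methylene end with the formal negative charge; between them stands N6, with a methyl group and the formal positive charge. In the other molecule, C2 carries a bromine atom, C7 carries a methyl group, and a triple bond joins them. The step drawn here, read from left to right, is a 1,3-dipolar cycloaddition of an azomethine ylide to an alkyne. Two bonds form: C5-C2 joins the carbon with the cyano group to the carbon with the bromine, and C8-C7 joins the methylene end to the carbon with the methyl group. C2-C7 drops to a double bond, and the carbon-nitrogen double bond drawn at C5 becomes a single bond. The product `C[C:7]1=[C:2](Br)[C@@H:5](C#N)[N:6](C)[CH2:8]1` has a new five-membered ring of N6, C8, C7, C2 and C5, with no formal charges; the ring's double bond lies between C2 and C7, and C5 is a stereocentre, drawn with one configuration. One level throughout, B3LYP-D3(BJ)/def2-SVP, gas phase, geometries and harmonic frequencies included; in this class two molecules meet at the saddle point; each barrier is taken from the separated molecules. The zero-point energy is the vibrational energy left at absolute zero; the saddle point's share less the starting point's is added to the electronic barrier. This step has an electronic barrier of 2.7 kcal/mol; with zero-point energy it stands at 3.9 kcal/mol: a correction of +1.2 kcal/mol. Among 56 steps of this class the correction runs from +0.9 kcal/mol to +1.5 kcal/mol in four cases of five, with +1.2 kcal/mol as its median; the step told here lies inside that range. The rule to carry over: electronic barrier plus 1.2 kcal/mol gives the barrier with zero-point energy, within 0.3 kcal/mol for at least four in five counted steps. For this step the sum is 3.9 kcal/mol, the computed barrier 3.9 kcal/mol: a gap of 0.0 kcal/mol, inside the margin.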